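Notes to self on this cycloaddition. The forecaster saw the two drawn molecules, the list of bonds that change, the shape words exo and s-cis, and the level and medium asked for. It saw nothing that came from the calculation itself.

What the drawings give. The whole step is `Cl[C:1]1=[CH:2]C[CH:6]=[CH:7]1.O=C[C:4](F)=[CH2:5]>>O=C[C@@:4]1(F)[C@H:2]2C[C@H:6]([CH:7]=[C:1]2Cl)[CH2:5]1`. To fix names, partner A is `Cl[C:1]1=[CH:2]C[CH:6]=[CH:7]1`, which bears C1, C2, C6 and C7, and partner B is `[CH2:5]=[C:4](F)C=O`, which bears C4 and C5. Partner A is a five-membered ring with chlorine on C1. Partner B has the fluorine and the aldehyde group on C4, and C5 is a methylene end. C2-C4 forms and C6-C5 forms. C1-C7 rises to a double bond. C2-C1, C7-C6 and C4-C5 each drop to a single bond. The reacting atoms form a ring of six atoms at the transition state.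

Now the forecast, retold briefly. The forecaster reasoned that the aldehyde group polarizes the double bond of the fluorinated partner, so that the methylene end should be the carbon that reacts most readily. It reasoned that the other alkene carbon bears two substituents, so the new bond at that carbon should stay long at the saddle point while the bond at the methylene end should be the shorter one. For the energy, the forecaster expected a middling climb, which it thought would lie somewhat over that of the unsubstituted parent pair while being brought down by the aldehyde group. The forecaster judged that the new bonds would still be long and the double bonds only partly rehybridized, so the saddle point should come early.

On to the calculated geometry. The optimised saddle point has a single imaginary frequency of 472i cm-1, and the path has a single stage. At the substituted carbon of partner B it shows C2-C4 measuring 2.54 Å at the transition state. On that length, the forecast of 2.52 Å for C2-C4 is 0.02 Å shorter than the calculated value and counts as a hit. At the methylene end the same structure has C6-C5 measuring 2.02 Å. The forecast of 2.14 Å for C6-C5 is 0.12 Å longer than the calculated value and counts as a hit. For reference, the path ends with C2-C4 measuring 1.58 Å at the product end of the path and C6-C5 measuring 1.56 Å.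

How far along are the bonds? A convention for later use: bond orders are Wiberg bond orders in the IAO basis and charges are IAO charges, at B3LYP-D3(BJ)/def2-SVP. By that count C2-C4 has made 23% of its change in bond order at the transition state, and C6-C5 has made 49% of its change in bond order. Averaged, the two forming bonds have made 36% of their change in bond order on average. Where the saddle point sits on the path: the blind forecast that the transition state would be early holds: the saddle point is early.

I also want the charge flow and the cost of bending in these notes. In the calculation partner A has given up 0.14 e of charge at the transition state. Before any energy, the convention: what follows is electronic energy at ωB97M-V/def2-TZVP on geometries from B3LYP-D3(BJ)/def2-SVP in the gas phase wherever nothing else is named, with each barrier counted from the separated molecules. Splitting the saddle point into its two fragments, the electronic distortion energy of partner A at B3LYP-D3(BJ)/def2-SVP in the gas phase, 14.9 kcal/mol, is larger than that of partner B, 9.5 kcal/mol. Set against this stands an electronic interaction energy of -19.0 kcal/mol between the two distorted partners at the transition state at B3LYP-D3(BJ)/def2-SVP in the gas phase.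

The medium is worth a line as well: going from the gas phase to the SMD (solvation model based on density) continuum model of toluene at B3LYP-D3(BJ)/def2-SVP, in electronic energy, moves the barrier, counted from the separated molecules, by 0.3 kcal/mol, which counts as about the same. With the other solvent, going from the gas phase to the SMD (solvation model based on density) continuum model of acetonitrile at B3LYP-D3(BJ)/def2-SVP, in electronic energy, moves the barrier, counted from the separated molecules, by 0.2 kcal/mol, which counts as about the same.

The reaction energy goes in too. The calculation finds a reaction energy of -32.5 kcal/mol in electronic energy between the separate, relaxed molecules of the two sides at ωB97M-V/def2-TZVP//B3LYP-D3(BJ)/def2-SVP in the gas phase.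

Finally the climb itself, which I note at several levels. One of them yields a barrier in electronic energy above the separated molecules at PBE0-D3(BJ)/def2-SVP//B3LYP-D3(BJ)/def2-SVP in the gas phase that comes to 3.1 kcal/mol. The level of the geometry has a barrier in electronic energy above the separated molecules at B3LYP-D3(BJ)/def2-SVP in the gas phase that comes to 5.5 kcal/mol. A range-separated functional returns a barrier in electronic energy above the separated molecules at ωB97X-D/def2-TZVP//B3LYP-D3(BJ)/def2-SVP in the gas phase that comes to 14.1 kcal/mol. The reference value for these notes is a barrier in electronic energy above the separated molecules at ωB97M-V/def2-TZVP//B3LYP-D3(BJ)/def2-SVP in the gas phase that comes to 12.6 kcal/mol. As for the height, the blind forecast of 17.5 kcal/mol for the barrier in electronic energy above the separated molecules at ωB97M-V/def2-TZVP//B3LYP-D3(BJ)/def2-SVP in the gas phase lies 4.9 kcal/mol over the calculated value.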